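Notes to self on `CC[n:1]1[n:6][c:4](C2CCC2)[o:5][c:8]1=O>>CC[N-:1][N+:6]#[C:4]C1CCC1.O=[C:8]=[O:5]`. C4-O5 breaks and N1-C8 breaks, both inside the ring, and nothing joins atoms that were apart at the start. The reactant's ring has five atoms. Walking round it: N1 carries the ethyl group, N6 is its neighbour, C4 carries the cyclobutyl group, then comes O5, then C8, which closes the ring back to N1 and holds the exocyclic carbonyl oxygen. Cut the two ring bonds and two fragments remain. One is C8 with its two oxygens, and in that fragment C8-O5 rises to a double bond. The other is the open chain of N1, N6 and C4, drawn with a negative formal charge on N1 and a positive one on N6, and in that fragment C4-N6 rises to a triple bond.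

As drawn, from left to right, this step is a loss of carbon dioxide from a 1,3,4-oxadiazol-2(3H)-one to a nitrile imine.

Open questions. How high is the saddle point between these two ends? What happens to that height when the same structures are scored by other methods? And where does the path end relative to its start?

Convention for my later self: unless something else is named, an energy here is an electronic energy at ωB97M-V/def2-TZVP on geometries from B3LYP-D3(BJ)/def2-SVP in the gas phase, and a barrier is counted from the reactant at its lowest located minimum. For this step the calculation arrives at a barrier of 57.1 kcal/mol above the reactant at its lowest located minimum, in electronic energy at ωB97M-V/def2-TZVP//B3LYP-D3(BJ)/def2-SVP in the gas phase.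

That is one value for one saddle point, and the others belong next to it. The geometries stay fixed from here on, and only the method that scores them changes. One set of structures, the saddle point and the minima on both sides as optimised at B3LYP-D3(BJ)/def2-SVP, gives a barrier in electronic energy above the reactant at its lowest located minimum in the gas phase of 51.9 kcal/mol at B3LYP-D3(BJ)/def2-SVP, 49.1 kcal/mol at B3LYP-D3(BJ)/def2-TZVP, 58.8 kcal/mol at M06-2X/6-31G(d), 56.3 kcal/mol at PBE0-D3(BJ)/def2-TZVP and 57.1 kcal/mol at ωB97M-V/def2-TZVP.

Now each alternative against the level that produced the geometries. Keeping the functional, with B3LYP-D3(BJ)/def2-SVP as the reference, B3LYP-D3(BJ)/def2-TZVP//B3LYP-D3(BJ)/def2-SVP gives a barrier, counted from the reactant at its lowest located minimum, that is 2.8 kcal/mol lower, in electronic energy in the gas phase. Moving to another functional and basis, with B3LYP-D3(BJ)/def2-SVP as the reference, M06-2X/6-31G(d)//B3LYP-D3(BJ)/def2-SVP gives a barrier, counted from the reactant at its lowest located minimum, that is 6.9 kcal/mol higher, in electronic energy in the gas phase. For the third comparison, with B3LYP-D3(BJ)/def2-SVP as the reference, PBE0-D3(BJ)/def2-TZVP//B3LYP-D3(BJ)/def2-SVP gives a barrier, counted from the reactant at its lowest located minimum, that is 4.4 kcal/mol higher, in electronic energy in the gas phase.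

Last, the other end of the path. The geometry's own level gives a reaction energy of 42.7 kcal/mol between the minima at the two ends of the path, in electronic energy at B3LYP-D3(BJ)/def2-SVP in the gas phase. The home level gives a reaction energy of 48.8 kcal/mol between the minima at the two ends of the path, in electronic energy at ωB97M-V/def2-TZVP//B3LYP-D3(BJ)/def2-SVP in the gas phase.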